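`C[C:3]1=[C:6](C)CN[CH:4]=[N:8]1`

Four atoms carry the whole change, and at the saddle point they make up a ring of four: C3, C6, C4 and N8. The starting material is `C[C:3]1=[C:6](C)CN[CH:4]=[N:8]1`, a six-membered ring. In it C3 and C6 share a double bond and each bears a methyl group. N8 sits between C3 and C4 and is drawn double-bonded to C4. C4 is in turn tied to the ring nitrogen that carries a hydrogen, and a methylene group links that nitrogen back to C6.

The product is `C[C:3]1=[N:8][CH:4]2NC[C:6]21C`. Across the ring, C6-C4 forms. C3-C6 drops to a single bond. C3-N8 rises to a double bond. C4-N8 drops to a single bond. The new bond divides the old ring, so the product is bicyclic, with two four-membered rings. C3, N8, C4 and C6 make up one of them. C4, the ring nitrogen that carries a hydrogen, the methylene group and C6 make up the other. C6 ends up with four carbon neighbours.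

As someone who makes molecules, I ask two plain things of such a step. How high is the climb to the saddle point? And how much does that figure move when the same structures are handed to another method?

A word on conventions is needed here: energies are given in electronic energy at B3LYP-D3(BJ)/def2-SVP in the gas phase, unless something else is named, and a barrier is counted from the minimum at the reactant end of the path. The saddle point and the minima on both sides were optimised at B3LYP-D3(BJ)/def2-SVP, and every other level is a single point on those structures. For the climb the calculation gives a 69.1 kcal/mol barrier in electronic energy above the minimum at the reactant end of the path at B3LYP-D3(BJ)/def2-SVP in the gas phase. For the bicyclic product against the starting ring it gives a reaction energy of 46.3 kcal/mol in electronic energy between the minima at the two ends of the path at B3LYP-D3(BJ)/def2-SVP in the gas phase.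

What does the dispersion term contribute? With the term taken away, the calculation gives a 68.6 kcal/mol barrier in electronic energy above the minimum at the reactant end of the path at B3LYP/def2-SVP//B3LYP-D3(BJ)/def2-SVP in the gas phase. Put as a difference, at B3LYP-D3(BJ)/def2-SVP, in electronic energy, the D3(BJ) dispersion term moves the barrier, counted from the minimum at the reactant end of the path, by 0.4 kcal/mol, which counts as about the same. The companion figure for the product is a reaction energy of 45.7 kcal/mol in electronic energy between the minima at the two ends of the path at B3LYP/def2-SVP//B3LYP-D3(BJ)/def2-SVP in the gas phase.

Next comes another functional with another basis set. Here the calculation gives a 68.0 kcal/mol barrier in electronic energy above the minimum at the reactant end of the path at M06-2X/def2-TZVP//B3LYP-D3(BJ)/def2-SVP in the gas phase. Against the starting level, going from B3LYP-D3(BJ)/def2-SVP to M06-2X/def2-TZVP//B3LYP-D3(BJ)/def2-SVP, in electronic energy in the gas phase, lowers the barrier, counted from the minimum at the reactant end of the path, by 1.1 kcal/mol. For the product the result is a reaction energy of 41.8 kcal/mol in electronic energy between the minima at the two ends of the path at M06-2X/def2-TZVP//B3LYP-D3(BJ)/def2-SVP in the gas phase.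

The remaining functional uses that same basis set. It returns a 65.0 kcal/mol barrier in electronic energy above the minimum at the reactant end of the path at ωB97M-V/def2-TZVP//B3LYP-D3(BJ)/def2-SVP in the gas phase, and for the product a reaction energy of 38.1 kcal/mol in electronic energy between the minima at the two ends of the path at ωB97M-V/def2-TZVP//B3LYP-D3(BJ)/def2-SVP in the gas phase. As for the shift, going from B3LYP-D3(BJ)/def2-SVP to ωB97M-V/def2-TZVP//B3LYP-D3(BJ)/def2-SVP, in electronic energy in the gas phase, lowers the barrier, counted from the minimum at the reactant end of the path, by 4.0 kcal/mol.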